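I look at the drawing: `C[C:1]1=[C:4](Br)[C@@H:10]2[C:7](=O)[O:5][C@H:11]1[C:6](C(F)(F)F)=[CH:3]2>>O=[C:7]=[O:5].C[c:1]1[cH:11][c:6](C(F)(F)F)[cH:3][cH:10][c:4]1Br`. C1 carries a methyl group. C4, its double-bond partner, carries bromine. C6 carries the trifluoromethyl group, and its double-bond partner is C3. C10 and C11 are the bridgeheads. C10 holds the carbonyl carbon C7. C11 holds the ring oxygen O5, and O5 is bonded to C7. So the bridge is C7 and O5, an ester group. Bromine stands on C4, next to C10. The trifluoromethyl group stands on C6, next to C11. The methyl group stands on C1, also next to C11. Two bonds break: C10-C7 and C11-O5. C7 and O5 leave as carbon dioxide. C1, C4, C10, C3, C6 and C11 stay behind in the benzene ring.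

The step drawn here, read from left to right, is a retro-Diels-Alder loss of carbon dioxide from the bicyclic adduct of a 2-pyrone and an alkyne.

I want the forecaster's reasoning on the table now, ahead of any number. The forecaster reasoned that no new bond forms between fragments, so the path should run in one stage. The forecaster guessed a barrier from the driving force of making carbon dioxide and a benzene ring. The forecaster thought C10-C7 should break ahead of C11-O5. It argued that C10-C7 should be the weaker bond, beside a carbonyl carbon heading for carbon dioxide. C11-O5 was mistakenly thought to be stiffened by the ester group, whose resonance stiffens C7-O5 instead. The forecaster reasoned that a strongly downhill step should have an early transition state.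

Now I walk the path. The level is B3LYP-D3(BJ)/def2-SVP in the gas phase and the energies are given in electronic energy, unless something else is named; a barrier is counted from the minimum at the reactant end of the path. The charges are IAO charges and the bond orders are of Wiberg's kind, in the IAO basis. My two bonds to watch are C10-C7 and C11-O5. At 3% of the stretch of the path in which the bonds change the electronic energy at B3LYP-D3(BJ)/def2-SVP in the gas phase is 5.5 kcal/mol above the minimum at the reactant end of the path, with C10-C7 at 1.58 Å (bond order 0.86), C11-O5 at 1.58 Å (0.82).

Where does the transition state lie? The transition state comes at 37% of the stretch of the path in which the bonds change. The blind forecast that the transition state would be early does not hold: judged by how far the bond changes have come at the transition state, 40% on average (under 40% early, over 60% late), the transition state is central; the per cent of the stretch says where it lies on the way, which is another measure.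

How high is the climb to it? The calculation finds a barrier in electronic energy above the minimum at the reactant end of the path at ωB97M-V/def2-TZVP//B3LYP-D3(BJ)/def2-SVP in the gas phase that comes to 21.2 kcal/mol. The path's own barrier is a barrier in electronic energy above the minimum at the reactant end of the path at B3LYP-D3(BJ)/def2-SVP in the gas phase that comes to 16.5 kcal/mol. The blind forecast of 28.0 kcal/mol for the barrier in electronic energy above the minimum at the reactant end of the path at B3LYP-D3(BJ)/def2-SVP in the gas phase lies 11.5 kcal/mol over the calculated value.

Do C10-C7 and C11-O5 change together or one after the other? C10-C7 reaches half of its change at 50% of the stretch of the path in which the bonds change. C11-O5 reaches half of its change at 36% of that stretch. At the transition state, C10-C7 is less advanced than C11-O5. On the sequence of the two bonds, the blind forecast that C10-C7 would change before C11-O5 along the path has the numbers leaning against it: they put C11-O5 ahead, though not by enough on every measure for a firm call. The forecast that the path would run in one stage holds: the path runs in one stage.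

I check C10-C7 and C11-O5 once more. At 95% of the stretch of the path in which the bonds change the electronic energy at B3LYP-D3(BJ)/def2-SVP in the gas phase is 19.7 kcal/mol below the minimum at the reactant end of the path, with C10-C7 at 2.35 Å (bond order 0.08), C11-O5 at 2.34 Å (0.03). The point at 95% of that stretch is not the path's end: its energy stands 31.4 kcal/mol above the minimum at the product end of the path. For the whole step I note a -51.1 kcal/mol reaction energy in electronic energy between the minima at the two ends of the path at B3LYP-D3(BJ)/def2-SVP in the gas phase.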